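The forecaster's first thought on seeing `[O:10]([c:11]1[cH:3][c:7]([cH:5]cc1-c1cc(cc(C)c1)C)C1(CCCCCC)CC1)[C:8](C)([CH:6]=[CH2:4])C>>[C:8](=[CH:6][CH2:4][C@@H:3]1[C:11](=[O:10])C(=C[CH:5]=[C:7]1C1(CCCCCC)CC1)c1cc(C)cc(C)c1)(C)C` was that the six-membered ring bearing C3 and C11 would give up its benzene character, and that this loss would be the main cost of the barrier.

The drawing shows a Claisen rearrangement of an allyl aryl ether.

Which atoms take part? In the reactant O10 links ring carbon C11 to C8, and C8 carries two methyl groups and the vinyl group made up of C6 and C4. Ring carbon C3 lies between C11 and C7, and C7 bears the cyclopropane ring with its hexyl chain. C4-C3 forms and C8-O10 breaks. O10-C11 rises to a double bond, C6-C8 rises to a double bond and C4-C6 turns into a single bond.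

How high should the barrier be? The forecaster reasoned that the tertiary centre at C8 would weaken the breaking bond. It argued that C8 should also stabilise the developing cation-like or radical-like character there. It thought that the trisubstituted alkene in the product would help as well. The forecaster judged that the unsubstituted C4 should meet only slight hindrance from the quaternary group on C7. It concluded that the barrier should lie below that of the parent allyl aryl ether.

How long should the two changing bonds be? The forecaster reasoned that the tertiary centre would let C8-O10 stretch beyond its normal length. It expected C4-C3 to stay long at the transition state because the ring should resist giving up its benzene character.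

Now the calculation. Behind both geometries and energies stands OrbMol v2 (a neural network potential). Barriers count from the minimum at the start of the path, in gas-phase electronic energy.

What does the step cost? This step carries a reaction energy of 7.3 kcal/mol from one end of the path to the other. The transition state presents a barrier that comes to 33.3 kcal/mol. The blind forecast of 30.0 kcal/mol for the barrier was 3.3 kcal/mol too low. The barrier comes from a single initial conformer.

Which other bonds change at the transition state? The bond orders are of Wiberg's kind, from GFN2-xTB. Around the ring the calculation finds a bond order of 1.19 for C11-C3 at the saddle point, a bond order of 1.24 for C3-C7 and a bond order of 1.52 for C7-C5. The bond from O10 to the ring comes with a bond order of 1.44 for O10-C11. On the allyl side stand a bond order of 1.41 for C6-C8 and a bond order of 1.48 for C4-C6.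

And the forming bond? The optimised structure has a bond order of 0.34 for C4-C3. The computed geometries place C4-C3 measuring 1.57 Å at the path's end beside C4-C3 measuring 2.17 Å at the saddle. The forecast of 2.45 Å for C4-C3 lay 0.28 Å too long.

What of the breaking bond? The computed picture shows a bond order of 0.27 for C8-O10. The geometries give C8-O10 at 1.45 Å at the path's reactant end and C8-O10 measuring 2.12 Å in the transition structure. The forecast of 2.30 Å for C8-O10 was 0.18 Å too long. The potential approximates ωB97M-V in def2-TZVPD. To agree with DFT on like steps, the energy of the saddle point was lowered by three tenths of a kcal/mol.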